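A forecaster given only the structures would look first at the atoms that change partners. The reaction as drawn is `C[CH2:4][OH:5].C/[N:3]=[CH:8]/C1CC1>>C[CH:4]=[O:5].C[NH:3][CH2:8]C1CC1`. The step drawn here, read from left to right, is an uncatalysed transfer of two hydrogens from an alcohol to an imine. Partner A is `C[CH2:4][OH:5]`, which bears C4, H4, O5 and H5, and partner B is `C/[N:3]=[CH:8]/C1CC1`, which bears N3 and C8. Read from the drawing, H4 passes from C4 to C8, and H5 passes from O5 to N3. The bonds H4-C8 and H5-N3 form, while H4-C4 and O5-H5 break. C4-O5 rises to a double bond, and C8-N3 drops to a single bond.

The forecaster reasoned that both transfers could run in one kinetic step around a cyclic arrangement of these atoms. H4 was thought to travel as a hydride-like species, and H5 was thought to move as a proton to the nitrogen. A strong carbon-hydrogen bond and an oxygen-hydrogen bond would have to break at once with no metal or acid to polarize the imine. The forecaster argued that the charge separation in the ring would be poorly stabilized. The methyl group on C4 should help the incipient carbonyl a little, and the cyclopropyl group on C8 and the methyl group on N3 should roughly cancel. The forecaster thought that the free-energy barrier would stand above the electronic one because two molecules would have to come together into a tight ring at a cost in translational and rotational entropy. The forecaster reasoned that alcohol plus imine going to aldehyde plus amine should be close to thermoneutral or mildly uphill, so the transition state should sit near the middle of the path. The forecaster judged the hydride transfer to be the harder event. The proton transfer to the basic nitrogen was thought to be less advanced, and O5-H5 was expected to stretch less than H4-C4.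

The calculation now takes over. The setting, unless another is named: free energy (low modes after Grimme, 1 M), ωB97M-V/def2-TZVP//B3LYP-D3(BJ)/def2-SVP, the gas phase, with a barrier measured from the separated molecules. The electronic climb comes first. The 67.8 kcal/mol of electronic energy to distort partner A, the 11.3 kcal/mol of electronic energy to distort partner B and the electronic interaction energy of -59.1 kcal/mol between them add up to the barrier of 20.0 kcal/mol in electronic energy above the separated molecules at B3LYP-D3(BJ)/def2-SVP in the gas phase. The electronic distortion energy of partner A at B3LYP-D3(BJ)/def2-SVP in the gas phase, 67.8 kcal/mol, is larger than that of partner B, 11.3 kcal/mol. Next comes free energy, where the calculation has a 39.0 kcal/mol barrier above the separated molecules, in free energy (low modes after Grimme, 1 M) at ωB97M-V/def2-TZVP//B3LYP-D3(BJ)/def2-SVP in the gas phase. The blind forecast of 50.0 kcal/mol for the barrier in free energy (low modes after Grimme, 1 M) above the separated molecules at ωB97M-V/def2-TZVP//B3LYP-D3(BJ)/def2-SVP in the gas phase proved 11.0 kcal/mol too high.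

Between the two ends of the path, the calculation gives a reaction energy that comes to -2.6 kcal/mol between the separate, relaxed molecules of the two sides, in free energy (low modes after Grimme, 1 M) at ωB97M-V/def2-TZVP//B3LYP-D3(BJ)/def2-SVP in the gas phase. The saddle point shows a single imaginary frequency of 1010i cm-1, and the path has a single stage.

Now the question of how far each bond has come. The charges are IAO charges and the bond orders are of Wiberg's kind, in the IAO basis, at B3LYP-D3(BJ)/def2-SVP. On the side of the carbon-bound hydrogen, H4-C4 stands at 39% of its change in bond order at the transition state, and H4-C8 stands at 36% of its change in bond order. On the side of the hydroxyl hydrogen, O5-H5 stands at 67% of its change in bond order, and H5-N3 stands at 66% of its change in bond order. The blind forecast that the proton transfer would be less advanced than the hydride transfer does not hold. On average the four forming and breaking bonds stand at 52% of their change in bond order, with a synchronicity of 0.81 at the transition state. The blind forecast that the transition state would be central holds: the transition state is central.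

The geometry comes last. The carbon-bound hydrogen starts from an H4-C4 distance of 1.11 Å at the reactant end of the path and arrives at an H4-C4 distance of 1.28 Å at the transition state. The forecast of 1.35 Å for H4-C4 proved 0.07 Å too long, which counts as a hit. Turning to the hydroxyl group, the structures show an O5-H5 distance of 0.98 Å at the reactant end of the path and then an O5-H5 distance of 1.40 Å at the transition state. The forecast of 1.15 Å for O5-H5 proved 0.25 Å too short.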